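Notes to self on `Clc1ccccc1[C:9]#[N+:2][O-:6].C[C:1]1=[CH:4]C1>>C[C@@:1]12C[C@@H:4]1[O:6][N:2]=[C:9]2c1ccccc1Cl`. Reading the structures as drawn: `[O-:6][N+:2]#[C:9]c1ccccc1Cl` has a carbon-nitrogen-oxygen unit, C9 triply bonded to N2, N2 carrying the formal positive charge and O6 the formal negative one. C9 is attached to a benzene ring whose neighbouring position holds a chlorine. The partner `C[C:1]1=[CH:4]C1` is a three-membered ring with the double bond C1-C4 inside it; C1 bears a methyl group, C4 bears a hydrogen, and both are tied to the same methylene carbon.

In the product `C[C@@:1]12C[C@@H:4]1[O:6][N:2]=[C:9]2c1ccccc1Cl` two bonds are new: C9-C1 forms and O6-C4 forms. C9-N2 drops to a double bond and C1-C4 drops to a single bond. The three-membered ring stays intact and now shares the C1-C4 edge with a five-membered ring, so the methyl-bearing carbon ends up joined to the aryl-bearing carbon, and oxygen ends up on the carbon with the hydrogen. At the saddle point the reacting atoms C9, N2, O6, C4 and C1 form a ring of five atoms.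

The saddle point and the minima on both sides were optimised at B3LYP-D3(BJ)/def2-SVP; every other level here is a single point on those geometries. Questions to keep open while reading on: how high is the barrier, and by how much does the number differ from one of these levels to another?

Convention before any energy: what follows is electronic energy at B3LYP-D3(BJ)/def2-SVP in the gas phase wherever nothing else is named, with each barrier counted from the separated molecules.

Shifts come ahead of the absolute values. Keeping the same method name and changing the basis set, going from B3LYP-D3(BJ)/def2-SVP to B3LYP-D3(BJ)/def2-TZVP//B3LYP-D3(BJ)/def2-SVP, in electronic energy in the gas phase, raises the barrier, counted from the separated molecules, by 2.8 kcal/mol. With the next method name, going from B3LYP-D3(BJ)/def2-SVP to M06-2X/def2-TZVP//B3LYP-D3(BJ)/def2-SVP, in electronic energy in the gas phase, raises the barrier, counted from the separated molecules, by 7.5 kcal/mol. Back on the basis set of the geometry, going from B3LYP-D3(BJ)/def2-SVP to PBE0-D3(BJ)/def2-SVP//B3LYP-D3(BJ)/def2-SVP, in electronic energy in the gas phase, moves the barrier, counted from the separated molecules, by 0.6 kcal/mol, which counts as about the same.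

Now the barriers themselves, in the same order of levels: the barrier in electronic energy above the separated molecules in the gas phase, always with the saddle point and the minima on both sides as optimised at B3LYP-D3(BJ)/def2-SVP, comes to 7.5 kcal/mol at B3LYP-D3(BJ)/def2-SVP, 10.4 kcal/mol at B3LYP-D3(BJ)/def2-TZVP, 15.0 kcal/mol at M06-2X/def2-TZVP and 8.1 kcal/mol at PBE0-D3(BJ)/def2-SVP.

Reaction energies get their own paragraph. For the geometry's own level the calculation gives a reaction energy in electronic energy between the separate, relaxed molecules of the two sides at B3LYP-D3(BJ)/def2-SVP in the gas phase that comes to -65.7 kcal/mol. Next in the order stands a reaction energy in electronic energy between the separate, relaxed molecules of the two sides at B3LYP-D3(BJ)/def2-TZVP//B3LYP-D3(BJ)/def2-SVP in the gas phase that comes to -60.6 kcal/mol. Then comes a reaction energy in electronic energy between the separate, relaxed molecules of the two sides at M06-2X/def2-TZVP//B3LYP-D3(BJ)/def2-SVP in the gas phase that comes to -67.4 kcal/mol. The remaining entry is a reaction energy in electronic energy between the separate, relaxed molecules of the two sides at PBE0-D3(BJ)/def2-SVP//B3LYP-D3(BJ)/def2-SVP in the gas phase that comes to -72.4 kcal/mol.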